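Let us start with what the forecaster could see, and what not. It saw the two drawn molecules, the bonds that change, and what was asked; it saw no energy, no length, no bond order. On our board, partner A is `C=C[C:3](=[CH2:6])[NH2:7]`, which bears C3, H7, C6 and N7, and partner B is `[H]/[N:8]=[CH:9]\N`, which bears N8 and C9. The whole step reads `[H]/[N:8]=[CH:9]\N.C=C[C:3](=[CH2:6])[NH2:7]>>[H]/[N:7]=[C:3](/C=C)[CH2:6][CH:9](N)[NH2:8]`. From the drawing alone we can follow the bookkeeping. C9-C6 forms, N8-H7 forms, and N7-H7 breaks. C6-C3 drops to a single bond, C3-N7 rises to a double bond, and C9-N8 drops to a single bond. The reacting atoms close a ring of six at the saddle point.

Now the forecaster's reasoning. The forecaster reasoned that the amino nitrogen of partner A should push electron density onto C6, so that C6 would attack C9. It thought that partner B should be a poor electrophile, because its own amino group would feed into the carbon-nitrogen double bond. The forecaster concluded that the polarisation would be slight and that all bonds should shift in one synchronous cyclic event. It argued that moving a hydrogen from one nitrogen to another should be easier than in an all-carbon case, and that the well-organised six-centre ring should help as well. The forecaster assumed a start from an already stabilised complex of the two partners and expected a barrier of ordinary pericyclic height. The hydrogen was expected to sit roughly midway, still somewhat closer to N7 than to N8. With every changing bond pictured as about midway, the forecaster judged that the transition state should be central.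

Let us walk through the calculated geometry, hydrogen to begin with. At the acceptor side the optimised saddle point has an N8-H7 distance of 1.11 Å at the transition state. The forecast of 1.35 Å for N8-H7 is 0.24 Å longer than the calculated value. On the donor side we find an N7-H7 distance of 1.60 Å. For that breaking bond, the forecast of 1.22 Å for N7-H7 is 0.38 Å shorter than the calculated value. The carbon-carbon contact shows a C9-C6 distance of 2.60 Å.

How far has each bond come? A word on definitions: bond orders are Wiberg bond orders in the IAO basis and charges are IAO charges, at B3LYP-D3(BJ)/def2-SVP. For the hydrogen's old bond, N7-H7 stands at 75% of its change in bond order at the transition state, and for its new one, N8-H7 stands at 70% of its change in bond order. For the carbon pair, C9-C6 stands at 24% of its change in bond order. The guess that all bonds would shift synchronously does not hold: the hydrogen transfer runs well ahead of the forming C9-C6 bond. Over all of them, on average the three forming and breaking bonds stand at 56% of their change in bond order. Regarding the position along the path, the blind forecast that the transition state would be central holds: the transition state is central.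

That leaves the height of the climb. Our convention: what follows is electronic energy at ωB97M-V/def2-TZVP on geometries from B3LYP-D3(BJ)/def2-SVP in the gas phase wherever nothing else is named, with each barrier counted from the complex of the two partners. The step has a -3.9 kcal/mol reaction energy in electronic energy between the minima at the two ends of the path at ωB97M-V/def2-TZVP//B3LYP-D3(BJ)/def2-SVP in the gas phase. The calculation gives a 35.7 kcal/mol barrier in electronic energy above the complex of the two partners at ωB97M-V/def2-TZVP//B3LYP-D3(BJ)/def2-SVP in the gas phase. On that number, the blind forecast of 24.0 kcal/mol for the barrier in electronic energy above the complex of the two partners at ωB97M-V/def2-TZVP//B3LYP-D3(BJ)/def2-SVP in the gas phase lies 11.7 kcal/mol under the calculated value.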